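`COc1cccc([C:1]2=[C:9](C#N)[C@H:5]3O[C@@H:6]2[CH:3]=[CH:4]3)c1`

I start with the groups. C1 carries a methoxyphenyl ring and C9 carries a cyano group, and these two carbons share a double bond. Next to them sit C5 and C6, two bridgeheads tied together by one oxygen. C4 hangs on C5, C3 hangs on C6, and a double bond joins C3 and C4. Now I write the step as drawn: `COc1cccc([C:1]2=[C:9](C#N)[C@H:5]3O[C@@H:6]2[CH:3]=[CH:4]3)c1>>COc1cccc([C:1]#[C:9]C#N)c1.o1[cH:5][cH:4][cH:3][cH:6]1`. I read two breaking bonds from it: C5-C9 and C6-C1. C1-C9 is drawn double on the left and triple on the right. The oxygen, C3, C4, C5 and C6 end up in a five-membered ring. The step drawn here, read from left to right, is a retro-Diels-Alder loss of an alkyne from a 7-oxanorbornadiene to a furan.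

What should this cost? The forecaster reasoned that two strong sigma bonds traded for two pi bonds should leave the fragmentation uphill. It reasoned that the freed furan ring and the opened bicycle should pay back part of that cost. The forecaster expected conjugation of the aryl and cyano groups with the new triple bond to trim it further. It reasoned that the barrier should equal the barrier of the forward addition plus that uphill energy.

I need numbers now. Unless something else is named, an energy here is an electronic energy at ωB97M-V/def2-TZVP on geometries from B3LYP-D3(BJ)/def2-SVP in the gas phase, and a barrier is counted from the reactant at its lowest located minimum. For the climb out of `COc1cccc(C2=C(C#N)[C@@H]3C=C[C@H]2O3)c1`, the calculation finds a 40.9 kcal/mol barrier in electronic energy above the reactant at its lowest located minimum at ωB97M-V/def2-TZVP//B3LYP-D3(BJ)/def2-SVP in the gas phase. As for the climb, the blind forecast of 32.0 kcal/mol for the barrier in electronic energy above the reactant at its lowest located minimum at ωB97M-V/def2-TZVP//B3LYP-D3(BJ)/def2-SVP in the gas phase lies 8.9 kcal/mol under the calculated value.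

Where does the count start? I take a second zero next. The path itself shows a 39.8 kcal/mol barrier in electronic energy above the minimum at the reactant end of the path at ωB97M-V/def2-TZVP//B3LYP-D3(BJ)/def2-SVP in the gas phase.

I keep the geometries and change the level. On the geometries optimised at B3LYP-D3(BJ)/def2-SVP, the saddle point's and those of the minima on both sides, the barrier in electronic energy above the reactant at its lowest located minimum in the gas phase comes to 34.2 kcal/mol at B3LYP-D3(BJ)/def2-SVP, 34.1 kcal/mol at B3LYP/6-31G(d), 36.6 kcal/mol at M06-2X/def2-TZVP and 40.9 kcal/mol at ωB97M-V/def2-TZVP. I check the two shifts one at a time. Set against B3LYP-D3(BJ)/def2-SVP, B3LYP/6-31G(d)//B3LYP-D3(BJ)/def2-SVP moves the barrier, counted from the reactant at its lowest located minimum, by 0.1 kcal/mol, which counts as about the same, both in electronic energy in the gas phase. Set against B3LYP-D3(BJ)/def2-SVP, M06-2X/def2-TZVP//B3LYP-D3(BJ)/def2-SVP raises the barrier, counted from the reactant at its lowest located minimum, by 2.4 kcal/mol, both in electronic energy in the gas phase.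

Last, I follow the step to where it leads. The path ends with a reaction energy in electronic energy between the minima at the two ends of the path at ωB97M-V/def2-TZVP//B3LYP-D3(BJ)/def2-SVP in the gas phase that comes to 13.6 kcal/mol. I also note a reaction energy in electronic energy between the minima at the two ends of the path at B3LYP-D3(BJ)/def2-SVP in the gas phase that comes to 8.3 kcal/mol. The free products show a reaction energy in electronic energy between the separate, relaxed molecules of the two sides at ωB97M-V/def2-TZVP//B3LYP-D3(BJ)/def2-SVP in the gas phase that comes to 18.6 kcal/mol. The blind forecast of 12.0 kcal/mol for the reaction energy in electronic energy between the separate, relaxed molecules of the two sides at ωB97M-V/def2-TZVP//B3LYP-D3(BJ)/def2-SVP in the gas phase lies 6.6 kcal/mol under the calculated value.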